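The question: what separates the barrier of this step between two kinds of calculation, where does that gap stand among the steps of its class, and what is to be allowed for on a next step of the class? The reactant `C[N:2]([CH:7]=[O:1])[C:10]([CH3:4])(N)[OH:5]` has three groups on N2: a methyl group, the formyl carbon C7, which bears a hydrogen and the double-bonded O1, and C10, which bears an amino group, the methyl carbon C4 and the hydroxyl group O5-H5. Drawn with labels, the step is `C[N:2]([CH:7]=[O:1])[C:10](N)([OH:5])[CH3:4]>>C[N:2]([CH:7]([OH:1])[CH3:4])[C:10](N)=[O:5]`. In this step a carbon-carbon bond forms, a hydrogen-oxygen bond forms, a carbon-carbon bond breaks, a hydrogen-oxygen bond breaks, a carbon-oxygen single bond becomes a double bond and a carbon-oxygen double bond becomes a single bond; the steps of its class, steps that start from one molecule, taken from two public data sets and computed anew, all share this pattern of bonds between the same elements. In the steps of one class the same bonds change and the same ones share an atom; the members have at most 10 non-hydrogen atoms. C7 and C10 are the two carbons joined through N2, and both reacting groups pass between this pair. The methyl carbon C4 passes from C10 to C7: C4-C10 breaks and C7-C4 forms. The hydrogen H5 passes from O5 to O1: O5-H5 breaks and O1-H5 forms. C10-O5 rises to a double bond, and C7-O1 drops to a single bond. At the saddle point six of the seven named atoms form a ring, and the remaining labelled atom lies outside it. The product `[CH3:4][CH:7]([OH:1])[N:2](C)[C:10](N)=[O:5]` is a urea: C10 now bears the amino group, N2 and the double-bonded O5, and C7 bears its hydrogen, N2, C4 and the new hydroxyl group O1-H5. The geometries come from B3LYP-D3(BJ)/def2-SVP; the barriers, electronic energies in the gas phase, count from the minimum at the reactant end of the path. At B3LYP-D3(BJ)/def2-SVP this step's barrier is 73.9 kcal/mol, at ωB97M-V/def2-TZVP 76.4 kcal/mol: a move by +2.5 kcal/mol. For that change the class's median is +4.3 kcal/mol over 178 steps computed alike; eight of ten lie between +1.9 kcal/mol and +7.0 kcal/mol; this step lies inside that span. The barrier at ωB97M-V/def2-TZVP of a next step computed alike is estimated by its barrier at B3LYP-D3(BJ)/def2-SVP with the class's median added, give or take 2.7 kcal/mol: it held in eight of ten or more of these steps. Taken as it is, this step's barrier at B3LYP-D3(BJ)/def2-SVP misses the one at ωB97M-V/def2-TZVP by 2.5 kcal/mol; once the median is added the distance is 1.8 kcal/mol (the sum: 78.2 kcal/mol): within the allowance. This step belongs to the 178 steps counted.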